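Start with the furan, `CO[c:2]1o[cH:4][cH:9][cH:7]1`. C2 carries a methoxy group and no hydrogen, and it sits directly on the ring oxygen. C4, on the other side of that oxygen, carries only a hydrogen. C7 is the neighbour of C2 and C9 the neighbour of C4, and each of these two has one hydrogen. The ring itself: five-membered, four carbons and one oxygen.

The other molecule is methyl glyoxylate, `COC(=O)[CH:3]=[O:6]`. C3 is the aldehyde carbon, doubly bonded to O6. It bears one hydrogen and a methyl ester group, attached through the ester's carbonyl carbon. O6 carries nothing besides C3.

Now what happens at these atoms. C2-C3 forms, tying the methoxy-bearing furan carbon to the aldehyde carbon, and C4-O6 forms, tying the opposite furan carbon to the aldehyde oxygen. In the same step C3-O6 drops to a single bond, C2-C7 and C9-C4 each drop to a single bond, and C7-C9 rises to a double bond. The reacting atoms C2, C3, O6, C4, C9 and C7 make a ring of six atoms at the transition state. Every atom of both molecules stays in the product.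

The product is `COC(=O)[C@@H:3]1[C@@:2]2(OC)O[C@H:4]([CH:9]=[CH:7]2)[O:6]1`, a bridged bicycle with C2 and C4 as bridgeheads. Three bridges join them: the old furan oxygen alone, then C7 and C9, then C3 and O6. The methoxy group stays on C2, which now has four single bonds, to the methoxy oxygen, the old furan oxygen, C3 and C7. The ester group stays on C3, beside its hydrogen and O6. C4 keeps its hydrogen and now has two oxygens on it. The old furan oxygen, C2, C3, O6 and C4 make up a new five-membered ring.

33 reactions that we have computed ourselves make up a card of this reaction's class: each, as drawn, a hetero-Diels-Alder reaction of a diene with a heterodienophile, each with a path that joins its two ends; all of them are computed here along the path that takes the endo approach, and pair a furan with an aliphatic aldehyde. At ωB97M-V/def2-TZVP//B3LYP-D3(BJ)/def2-SVP in the gas phase, all energies are electronic; a barrier counts from the separated molecules. Eight of ten barriers of the card lie between 14.3 kcal/mol and 28.6 kcal/mol; the median is 26.1 kcal/mol. How far such an estimate carries, the members show: left out in turn and given the median of the others, they are missed by 4.6 kcal/mol on the mean; for 42% of them the estimate lies within two kcal/mol. Left out in its turn, this reaction is given 26.3 kcal/mol. Its calculated barrier is 16.4 kcal/mol. Among the card's barriers this one lies inside the span that holds eight of ten. The estimate missed by 9.9 kcal/mol, too high; that is larger than the card's mean error of 4.6 kcal/mol. At the saddle point, C2-C3 measures 1.83 Å to 1.95 Å in eight of ten of the card's reactions, 1.87 Å by the card's estimate and 1.97 Å in the calculation; C4-O6 measures 1.90 Å to 2.07 Å in eight of ten of the card's reactions, 1.98 Å by the card's estimate and 1.92 Å in the calculation. The saddle point is central, judged by how far the bond changes have come.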